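The oxazol-2-yl member: `C=C/[CH:3]=[N+:5](/C)[O-:2].c1coc([C:1]#[N:9])n1>>C=C[C@@H:3]1[N:5](C)[O:2][C:1](c2ncco2)=[N:9]1`

The 1,3-dioxolan-2-yl member: `C=C/[CH:3]=[N+:5](/C)[O-:2].C1COC([C:1]#[N:9])O1>>C=C[C@@H:3]1[N:5](C)[O:2][C:1](C2OCCO2)=[N:9]1`

The pair shown is made of two reactions of a single class: from left to right as drawn, a 1,3-dipolar cycloaddition of a nitrone to a cyano group each time.

One group separates the two structures: the substituent on C1, an oxazol-2-yl group in the oxazol-2-yl member and a 1,3-dioxolan-2-yl group in the 1,3-dioxolan-2-yl member. The oxazol-2-yl group is a five-membered ring holding one oxygen, one nitrogen and two double bonds; the 1,3-dioxolan-2-yl group is a saturated five-membered ring holding two oxygens. The ring carbon that carries the link stands between the oxygen and the nitrogen in the oxazol-2-yl group and between the two oxygens in the 1,3-dioxolan-2-yl group. The left-hand side of each member holds two molecules: the nitrone, with C3 doubly bonded to N5, O2 singly bonded to N5, a positive formal charge on N5 and a negative one on O2; and a cyano compound, with a triple bond between C1 and N9. The right-hand side of each member holds one molecule, with a ring closed through C3, N5, O2, C1 and N9. Two bonds form, C3-N9 and O2-C1, and none breaks. C3-N5 drops to a single bond, N9-C1 drops to a double bond, and the formal charges on N5 and O2 are gone. The varied group sits directly on C1, an atom whose bonds change, on both sides: on the cyano carbon at the left, and on the ring carbon between O2 and N9 at the right.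

The reaction energies compared are electronic ones, from the single level B3LYP-D3(BJ)/def2-SVP; two reaction energies within 1.0 kcal/mol of each other are too close to call; otherwise the more negative one is named as the lower; one definition serves both members: right-hand side less left-hand side, taken between the separate, relaxed molecules of the two sides; the four numbers rest on the structures optimised in the gas phase. For the reaction energy in the gas phase the calculation returns -21.0 kcal/mol for the oxazol-2-yl member and -22.5 kcal/mol for the 1,3-dioxolan-2-yl member; the two differ by 1.5 kcal/mol, with the 1,3-dioxolan-2-yl member the lower. In a conductor-like polarizable continuum model of toluene, -19.1 kcal/mol is computed as the reaction energy of the oxazol-2-yl member, -18.9 kcal/mol as that of the 1,3-dioxolan-2-yl member; neither is named as the lower, since 0.2 kcal/mol is too close to call. On paper, the 1,3-dioxolan-2-yl member's reaction forwards and the oxazol-2-yl member's backwards add up to an exchange, whose energy is the 1,3-dioxolan-2-yl member's reaction energy less the oxazol-2-yl member's. From the gas phase to the conductor-like model of toluene, +1.9 kcal/mol is the shift of the oxazol-2-yl member's reaction energy and +3.6 kcal/mol that of the 1,3-dioxolan-2-yl member's; that takes the difference from -1.5 kcal/mol to +0.2 kcal/mol: a change of 1.7 kcal/mol. In this class, where 48 pairs of 43 reactions are counted, a pair's difference changes by a median of 0.4 kcal/mol, against 2.7 kcal/mol for a reaction energy alone, both as sizes; in eight pairs out of ten the change is 1.5 kcal/mol or less; a lower member can be named in the gas phase in 27 pairs: in the conductor-like model of toluene the same member is lower in 25, the other in none, and the call is too close in 2; this pair is part of that count. If a further pair from the class is to be judged, the difference in the gas phase is kept as the estimate in the conductor-like model of toluene, with 1.5 kcal/mol either way covering eight cases out of ten; the lower member stays the lower in 25 of 27 pairs that can be ranked; the 0.4 kcal/mol of a difference compares with 2.7 kcal/mol for a reaction energy on its own: at least double; the 1.5 kcal/mol reflects how the differences scatter, not how accurate the continuum model is. Held against that rule, this pair's difference changes by 1.7 kcal/mol, outside the rule's 1.5 kcal/mol; the ranking that can be given in the gas phase, with the 1,3-dioxolan-2-yl member lower, is too close to call in the conductor-like model of toluene.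

How often such an estimate holds was counted on some computed cases of the class; for further cases it may hold less often.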